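`CC[n:2]1[n:6][n:5][c:4](C)[n:1]1`

Two ring bonds have to be broken here, C4-N5 and N2-N6, and no bond has to be made between atoms that start out unbonded; C4-N1 and N6-N5 stay in place, and each is drawn as a triple bond in the products. The whole change is written `CC[n:2]1[n:6][n:5][c:4](C)[n:1]1>>CC[N-:2][N+:1]#[C:4]C.[N:6]#[N:5]`.

The starting material is `CC[n:2]1[n:6][n:5][c:4](C)[n:1]1`, a neutral five-membered ring built from four nitrogens and one carbon. Walking round it from the ethyl group, the ring runs N2, N6, N5, C4, N1 and back to N2. Two ring atoms carry substituents: N2 holds the ethyl group and C4 holds the methyl group. N1, N5 and N6 carry nothing but their ring neighbours. No ring atom bears a hydrogen, and there is no second reactant or reagent to draw: one molecule goes in and two come out.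

N5 and N6 sit side by side in the ring, and they leave as a pair, as dinitrogen, `N#N`, carrying no group with them. What stays behind is an open chain, `C[C:4]#[N+:1][N-:2]CC`, made of the other three ring atoms. Read from one end to the other, it has the methyl group on C4, then N1, then N2 with the ethyl group. Both substituents stay on the atoms that held them in the ring, and they now stand at opposite ends of the chain. The chain is neutral overall, but it is drawn with formal charges: plus on N1, minus on N2. N2 has two neighbours, the ethyl carbon and N1. C4 has two neighbours as well, the methyl carbon and N1, and N1 sits in the middle with no group of its own.

A card of this reaction's class is counted over 39 reactions that we have computed ourselves, each with a path that joins its two ends; each is, as drawn, a loss of dinitrogen from a 2,5-disubstituted tetrazole to a nitrile imine; all of them have an acceptor group, an alkyl group or a substituted alkyl group as their varied group. A barrier counts from the minimum at the reactant end of the path; all energies are electronic, at ωB97M-V/def2-TZVP//B3LYP-D3(BJ)/def2-SVP in the gas phase. On the card the middle eight tenths of the barriers run from 45.7 kcal/mol to 52.9 kcal/mol, around a median of 51.5 kcal/mol. With each member left out in turn, the median of the others misses its barrier by 2.3 kcal/mol on the mean and comes within two kcal/mol for 79% of them. The card's estimate for this reaction, made without it, comes to 51.4 kcal/mol. The calculation gives a barrier of 51.7 kcal/mol. This barrier lies inside the span in which eight of ten of the card's barriers lie. At 0.3 kcal/mol too low, the estimate's miss is smaller than the card's mean error of 2.3 kcal/mol. At the saddle point, for C4-N5 eight of ten of the card's reactions have 1.78 Å to 1.83 Å, the card estimates 1.81 Å, and the calculation gives 1.83 Å; for N2-N6 eight of ten of the card's reactions have 2.13 Å to 2.26 Å, the card estimates 2.16 Å, and the calculation gives 2.13 Å. Judged by how far the bond changes have come, the transition state is late.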